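Question: for the fragmentation `C=[CH:4]/[N:9]=[C:6](C)\[C:3](C)=[N:1]/[H]>>C[C:6]#[N:9].C[C:3]#[N:1].C=[CH2:4]`, what would someone who sees only the structures say about the transition state and the barrier, and what does the calculation give?

The forecaster thought first of a ring of six reacting atoms in which six electrons would shift at once. The forecaster reasoned that the products should be very stable, since each carbon-nitrogen unit of the reactant would stand ready to become a nitrile. It reasoned further that the release of three separate molecules should help, so that the step would be strongly exothermic. Against this the forecaster argued that two strong sigma bonds would have to break in one transition state, which should demand a real push. The forecaster expected that push to be softened by the exothermicity and by the cyclic shift of electrons, and on this balance it guessed its barrier. On the position, the forecaster reasoned that a strongly exothermic step should not have a late transition state. It also thought that the hydrogen transfer to carbon and the double cleavage would need marked stretching, so it expected a central one. For the lengths, the forecaster judged the central carbon-carbon bond to be the weaker and more polarizable of the two breaking bonds between heavy atoms, and it expected that bond to be stretched further than the carbon-nitrogen bond to the vinyl group.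

Now the structures themselves. The reactant `C=[CH:4]/[N:9]=[C:6](C)\[C:3](C)=[N:1]/[H]` carries H1 on the imine nitrogen N1 and a vinyl group on N9, attached through C4. C3 and C6 are bonded to each other, and each bears a methyl group. Between reactant and products C4-H1 forms, while N1-H1 breaks, C6-C3 breaks and C4-N9 breaks. The products are two molecules of `CC#N` and one of `C=[CH2:4]`. The reacting atoms H1, N1, C3, C6, N9 and C4 form the ring of six.

What does that ring look like at the saddle point? The calculation gives 1.16 Å for C4-H1 and 1.56 Å for N1-H1 and 1.85 Å for C6-C3 and 1.96 Å for C4-N9 at the transition state. The guess that C6-C3 would be stretched further than C4-N9 does not hold. A word on the quantities that come next: the bond orders are of Wiberg's kind, in the IAO basis and the charges are IAO charges, at B3LYP-D3(BJ)/def2-SVP on the data set's geometries. For the two bonds to hydrogen the calculation gives C4-H1 with a bond order of 0.69 at the transition state and N1-H1 with a bond order of 0.23. For the two breaking bonds between heavy atoms, the bond order of C6-C3 at the transition state, 0.54, is larger than that of C4-N9, 0.43. The two carbon-nitrogen multiple bonds appear as C3-N1 with a bond order of 2.34 at the transition state and C6-N9 with a bond order of 2.29. On how far the hydrogen has changed partners: C4-H1 has made 72% of its change in bond order, and N1-H1 has made 75% of its change in bond order. On the two heavy-atom cleavages: C6-C3 has made 44% of its change in bond order, and C4-N9 has made 62% of its change in bond order. Set against the transfer of hydrogen, at the transition state, C6-C3 is less advanced than C4-H1, and at the transition state, N1-H1 is further along than C6-C3. Over the whole ring, the four forming and breaking bonds have made 63% of their change in bond order on average at the transition state.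

How high does this saddle point stand? The convention comes before the energies: unless something else is named, an energy here is an electronic energy at B3LYP-D3/TZVP in the gas phase, and a barrier is counted from the reactant as the data set optimised it on its own. The RGD1 data set gives the energies, at B3LYP-D3/TZVP; ours, on the set's geometries, are the bond orders and charges, at B3LYP-D3(BJ)/def2-SVP; the set assigned the saddle point to this reaction with a trained classifier, and it reports no path followed from it at a DFT level. The calculation gives a barrier of 75.9 kcal/mol in electronic energy at B3LYP-D3/TZVP in the gas phase (above the reactant as the data set optimised it on its own). For the balance between the two sides it gives a reaction energy of 6.1 kcal/mol in electronic energy at B3LYP-D3/TZVP in the gas phase (between the molecules of the two sides, each as the data set optimised it on its own). The calculation finds the reaction uphill, so at this level the guess of a strongly exothermic step does not hold. For the back reaction it gives a reverse barrier in electronic energy at B3LYP-D3/TZVP in the gas phase (above the separate products, each as the data set optimised it on its own) that comes to 69.8 kcal/mol.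

The verdicts follow, item by item. On the barrier: the blind forecast of 38.0 kcal/mol for the barrier in electronic energy at B3LYP-D3/TZVP in the gas phase (above the reactant as the data set optimised it on its own) was 37.9 kcal/mol too low. On the position of the saddle point: the blind forecast that the transition state would be central does not hold: this is a late transition state. On the central carbon-carbon bond: the blind forecast of 2.02 Å for C6-C3 at the transition state was 0.17 Å too long. On the bond to the vinyl carbon: the forecast of 1.90 Å for C4-N9 was 0.06 Å too short, which counts as a hit.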